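Look at the step as drawn: `C[N+:2](C)(C)[N-:1][C:8](=[O:6])[CH2:3]c1ccoc1>>C[N:2](C)C.c1cc([CH2:3][N:1]=[C:8]=[O:6])co1`. What sits on the reacting atoms? N2 carries three methyl groups and a formal positive charge. N1, its neighbour, carries a formal negative charge and is bonded to the acyl carbon C8, which also holds the oxygen O6. C8 has one more bond, to the methylene carbon C3, and C3 bears the furan ring. Now compare the two sides, and ask what has to change. C3-N1 is a new bond. C3-C8 breaks, and N1-N2 breaks. C8-N1 rises to a double bond. You are left with the tertiary amine `CN(C)C` and the second product, `O=C=NCc1ccoc1`.

The step drawn here, read from left to right, is a Curtius-type rearrangement of an N-acyl aminimide, the carbon group passing from the acyl carbon to nitrogen as the tertiary amine leaves.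

So how high is the barrier of this step? And when you say "the barrier", which number do you mean? Let us fix a convention. Unless something else is named, barriers are counted from the reactant at its lowest located minimum and given in electronic energy, in the gas phase, at ωB97M-V/def2-TZVP//B3LYP-D3(BJ)/def2-SVP. On that footing, the calculation finds a 36.4 kcal/mol barrier at ωB97M-V/def2-TZVP//B3LYP-D3(BJ)/def2-SVP in the gas phase, in electronic energy, above the reactant at its lowest located minimum.

Now walk through the kinds of energy, one at a time. What do you get with zero-point energy? You get a 32.4 kcal/mol barrier at ωB97M-V/def2-TZVP//B3LYP-D3(BJ)/def2-SVP in the gas phase, in electronic energy with zero-point energy, above the reactant at its lowest located minimum. And with enthalpy? Here the step has a 33.4 kcal/mol barrier at ωB97M-V/def2-TZVP//B3LYP-D3(BJ)/def2-SVP in the gas phase, in enthalpy, above the reactant at its lowest located minimum.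

Next comes the quantity you will meet most often in kinetics. It is the one that transition state theory places in the exponent of the rate constant, the thermodynamic cost of reaching the saddle point at a given temperature and pressure. For our molecule, that gives a 30.7 kcal/mol barrier at ωB97M-V/def2-TZVP//B3LYP-D3(BJ)/def2-SVP in the gas phase, in free energy (harmonic, 1 atm), above the reactant at its lowest located minimum. What about the low modes? Treated the other way, they give a 31.1 kcal/mol barrier at ωB97M-V/def2-TZVP//B3LYP-D3(BJ)/def2-SVP in the gas phase, in free energy (low modes after Grimme, 1 atm), above the reactant at its lowest located minimum. And the standard state? Your two remaining values are a 30.7 kcal/mol barrier at ωB97M-V/def2-TZVP//B3LYP-D3(BJ)/def2-SVP in the gas phase, in free energy (harmonic, 1 M), above the reactant at its lowest located minimum and a 31.1 kcal/mol barrier at ωB97M-V/def2-TZVP//B3LYP-D3(BJ)/def2-SVP in the gas phase, in free energy (low modes after Grimme, 1 M), above the reactant at its lowest located minimum.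

From where is all of this counted? This step starts from one molecule. The minimum at the reactant end of the path is a starting point of its own, and from it the calculation counts a 36.4 kcal/mol barrier at ωB97M-V/def2-TZVP//B3LYP-D3(BJ)/def2-SVP in the gas phase, in electronic energy, above the minimum at the reactant end of the path.

Where does the step lead? The path has a -20.8 kcal/mol reaction energy at ωB97M-V/def2-TZVP//B3LYP-D3(BJ)/def2-SVP in the gas phase, in electronic energy, between the minima at the two ends of the path. It also has a -25.3 kcal/mol reaction energy at B3LYP-D3(BJ)/def2-SVP in the gas phase, in electronic energy, between the minima at the two ends of the path.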